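Before any energy, what is actually on the page? The drawing is `CCC[N-:5]/[N+:8](C)=[N:1]/C.[CH:2]#[CH:3]>>CCC[N:5]1[N:8](C)[N:1](C)[CH:2]=[CH:3]1`. N5 carries the propyl group and the formal negative charge, N8 carries a methyl group and the formal positive charge, and N1 carries a methyl group; C2 and C3 each carry one hydrogen and nothing else. N1-C2 and N5-C3 are the two new bonds, and they close a five-membered ring with N8 between N5 and N1. As drawn, from left to right, this step is a 1,3-dipolar cycloaddition of an azimine to an alkyne.

What could be said from the drawing alone? The forecaster reasoned that alkyl groups on all three nitrogens should make the dipole rich in electrons. The forecaster expected donation from its high occupied orbital into the empty pi orbital of the alkyne. An unactivated alkyne should keep the barrier from being tiny, but the dipole's own reactivity should still make the step easy. The forecaster also weighed the balance of bonds. Two strong carbon-nitrogen bonds and relief of the charge separation should pay for the two lost pi bonds. Three adjacent nitrogens with repelling lone pairs should cost something in the product ring, yet the forecaster concluded that the net would be strongly downhill.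

How high is the climb, then? Energies are given in electronic energy at ωB97M-V/def2-TZVP//B3LYP-D3(BJ)/def2-SVP in the gas phase, unless something else is named, and a barrier is counted from the separated molecules. The calculation finds a barrier of 18.3 kcal/mol in electronic energy above the separated molecules at ωB97M-V/def2-TZVP//B3LYP-D3(BJ)/def2-SVP in the gas phase. The blind forecast of 11.0 kcal/mol for the barrier in electronic energy above the separated molecules at ωB97M-V/def2-TZVP//B3LYP-D3(BJ)/def2-SVP in the gas phase came out 7.3 kcal/mol too low.

What does vibration do to that number? Zero-point energy brings a barrier of 19.7 kcal/mol in electronic energy with zero-point energy above the separated molecules at ωB97M-V/def2-TZVP//B3LYP-D3(BJ)/def2-SVP in the gas phase. Enthalpy gives a barrier of 18.8 kcal/mol in enthalpy above the separated molecules at ωB97M-V/def2-TZVP//B3LYP-D3(BJ)/def2-SVP in the gas phase. And once free energy is the measure? The harmonic treatment shows a barrier of 30.0 kcal/mol in free energy (harmonic, 1 atm) above the separated molecules at ωB97M-V/def2-TZVP//B3LYP-D3(BJ)/def2-SVP in the gas phase. Does the handling of soft vibrations matter? With the low modes after Grimme, the calculation has a barrier of 30.0 kcal/mol in free energy (low modes after Grimme, 1 atm) above the separated molecules at ωB97M-V/def2-TZVP//B3LYP-D3(BJ)/def2-SVP in the gas phase.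

The standard state of a free energy for dissolved molecules is unit molarity, a set concentration in place of a set pressure. On that standard state, the harmonic treatment shows a barrier of 28.1 kcal/mol in free energy (harmonic, 1 M) above the separated molecules at ωB97M-V/def2-TZVP//B3LYP-D3(BJ)/def2-SVP in the gas phase. The low modes after Grimme give a barrier of 28.2 kcal/mol in free energy (low modes after Grimme, 1 M) above the separated molecules at ωB97M-V/def2-TZVP//B3LYP-D3(BJ)/def2-SVP in the gas phase.

Which zero, though? The partners may settle into a complex, a minimum at the reactant end of the path. Counted from there, the calculation has a barrier of 20.2 kcal/mol in electronic energy above the complex of the two partners at ωB97M-V/def2-TZVP//B3LYP-D3(BJ)/def2-SVP in the gas phase. The same zero carries a barrier of 22.4 kcal/mol in free energy (low modes after Grimme, 1 atm) above the complex of the two partners at ωB97M-V/def2-TZVP//B3LYP-D3(BJ)/def2-SVP in the gas phase. Counted from the complex of the two partners the barrier in electronic energy at B3LYP-D3(BJ)/def2-SVP in the gas phase is 3.1 kcal/mol higher than counted from the separated molecules. Keep basis-set superposition in mind: with a double-zeta basis, partners that sit close use each other's basis functions, so the complex and the saddle point both come out a few kcal/mol too low relative to the separated molecules.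

And where does the step lead? The path closes with a reaction energy of -46.1 kcal/mol in electronic energy between the minima at the two ends of the path at ωB97M-V/def2-TZVP//B3LYP-D3(BJ)/def2-SVP in the gas phase. The same path also carries a reaction energy of -45.7 kcal/mol in electronic energy between the minima at the two ends of the path at B3LYP-D3(BJ)/def2-SVP in the gas phase. The two sides stand at a reaction energy of -53.4 kcal/mol in electronic energy between the separate, relaxed molecules of the two sides at ωB97M-V/def2-TZVP//B3LYP-D3(BJ)/def2-SVP in the gas phase. The blind forecast of -48.0 kcal/mol for the reaction energy in electronic energy between the separate, relaxed molecules of the two sides at ωB97M-V/def2-TZVP//B3LYP-D3(BJ)/def2-SVP in the gas phase came out 5.4 kcal/mol too high.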